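Here is the problem as it is set. We take the step `[H]/[N:2]=[C:10](/[CH:6]=[C:1](/C)[NH2:5])[CH2:7]C>>C[CH3:7].[H]/[N:5]=[C:1](\C)[CH:6]=[C:10]=[NH:2]`, in which one molecule gives two. How high is the barrier above the reactant, and what kind of transition state does it have? The energies are electronic energies at B3LYP-D3/TZVP in the gas phase, each side as the set optimised it, each molecule on its own: the energies and the saddle point come from the RGD1 data set, which assigned the saddle point to this reaction with a trained classifier and reports no path followed from it at a DFT level. Ours are the bond orders (Wiberg, IAO basis) and the IAO charges, at B3LYP-D3(BJ)/def2-SVP on the set's geometries.

We read the structures. In the reactant H5 sits on the amino nitrogen N5, and C7 is the methylene carbon of the ethyl group on C10. Between reactant and products the bond C7-H5 forms, while N5-H5 breaks and C7-C10 breaks. The reacting atoms H5, N5, C1, C6, C10 and C7 make a ring of six atoms at the transition state. In the drawing C1-N5 rises to a double bond, C1-C6 drops to a single bond, and C10-C6 rises to a double bond. One product is ethane; the other carries cumulated double bonds at C10.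

What would one expect from the structures alone? The forecaster reasoned that a saturated carbon-carbon bond has to be given up. It reasoned that the leaving alkyl carbon has nothing to stabilise it. The forecaster thought the cumulated product would be costly as well. Against that, the forecaster judged that the framework keeps nitrogen and carbon at a suitable distance, and that the amino nitrogen should give up its hydrogen readily. The hydrogen was expected to sit somewhat closer to nitrogen than to carbon.

Now the height of the step. The calculation finds a barrier above the reactant that comes to 75.4 kcal/mol. The blind forecast of 50.0 kcal/mol for the barrier lies 25.4 kcal/mol under the calculated value. The two sides differ by a reaction energy of 33.4 kcal/mol. For the back reaction we have a 42.0 kcal/mol reverse barrier above the separate products.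

Where is the hydrogen? The optimised saddle point has lengths of 1.47 Å for C7-H5 and 1.23 Å for N5-H5 and 2.41 Å for C7-C10 at the transition state. On the forming bond: the forecast of 1.50 Å for C7-H5 is 0.03 Å longer than the calculated value and counts as a hit. The forecast of 1.25 Å for N5-H5 is 0.02 Å longer than the calculated value and counts as a hit.

How far have the bonds changed? In bond order, C7-C10 has made 71% of its change in bond order, and at the transition state, C7-H5 is less advanced than C7-C10. Over all three, the three forming and breaking bonds have made 51% of their change in bond order on average at the transition state, and this is a central transition state.

The answer: a barrier of 75.4 kcal/mol above the reactant at B3LYP-D3/TZVP; a central transition state.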